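I read the drawing first: `O=c1o[cH:5][c:2](C(F)(F)F)[cH:8][cH:4]1.[CH:6]#[CH:9]>>O=C1O[C@@H:5]2[C:2](C(F)(F)F)=[CH:8][C@H:4]1[CH:6]=[CH:9]2`. The ring partner is `O=c1[cH:4][cH:8][c:2](C(F)(F)F)[cH:5]o1`, a six-membered lactone. A trifluoromethyl group sits on C2. C2 is bonded to C5, one of the two ring carbons that react. The other one, C4, is bonded to the carbonyl carbon. Two bonds form: C4-C6 and C5-C9. I commit to that frame before touching anything.

Now I change one thing. The hydrogen on C6 of `[CH:6]#[CH:9]` gives way to a difluoromethyl group, and the partner is `[CH:9]#[C:6]C(F)F`. The group stands directly on C6, an atom that gains a bond. The ring partner stays as it was.

The forecaster reasoned that the trifluoromethyl group would drain electron density from the diene. It reasoned that such a diene would pair best with an electron-rich partner. It expected the difluoromethyl group to lower the alkyne orbitals and widen the gap that matters here. The difluoromethyl alkyne should then be a worse partner for this diene than bare acetylene. It expected bending C6 under that group to cost more distortion energy than bending a carbon with hydrogen. The forecaster concluded that the hydrogen member would have the lower barrier, and it guessed a size for the gap.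

What follows is electronic energy at ωB97M-V/def2-TZVP on geometries from B3LYP-D3(BJ)/def2-SVP in the gas phase wherever nothing else is named, with each barrier counted from the separated molecules. The blind forecast that the hydrogen member would have the lower barrier does not hold: the barrier in electronic energy above the separated molecules at ωB97M-V/def2-TZVP//B3LYP-D3(BJ)/def2-SVP in the gas phase for the difluoromethyl member, 20.5 kcal/mol, is lower than that for the hydrogen member, 22.6 kcal/mol. As for the size of the gap, the blind forecast of 2.0 kcal/mol for the gap by which the hydrogen member would lie below the other, both barriers taken in electronic energy above the separated molecules at ωB97M-V/def2-TZVP//B3LYP-D3(BJ)/def2-SVP in the gas phase, came out 4.1 kcal/mol too large.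

Now the effect of the one change: the barrier in electronic energy above the separated molecules at ωB97M-V/def2-TZVP//B3LYP-D3(BJ)/def2-SVP in the gas phase of the difluoromethyl member lies 2.1 kcal/mol below that of the hydrogen member.

I go to the transition states, one member at a time. The group stands on C6. The bond I ask about is C4-C6, then its partner C5-C9. C5-C9 at the transition state of the hydrogen member, 2.16 Å, is shorter than C4-C6, 2.31 Å. C5-C9 at the transition state of the difluoromethyl member, 2.16 Å, is shorter than C4-C6, 2.32 Å.

I set the two side by side. The bond orders are of Wiberg's kind, in the IAO basis, at B3LYP-D3(BJ)/def2-SVP. Across the pair, the two members are about the same in the C4-C6 distance, the C5-C9 distance, the mean share of their change in bond order that the two forming bonds have made and the synchronicity, all at the transition state. And the place of the saddle point on the path? The transition state is early in both members.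

Where does the step end? The reaction energy in electronic energy between the separate, relaxed molecules of the two sides at ωB97M-V/def2-TZVP//B3LYP-D3(BJ)/def2-SVP in the gas phase for the difluoromethyl member, -44.9 kcal/mol, is lower than that for the hydrogen member, -41.0 kcal/mol.

Last, the two barriers once more. The barrier in electronic energy above the separated molecules at B3LYP-D3(BJ)/def2-SVP in the gas phase for the difluoromethyl member, 15.8 kcal/mol, is lower than that for the hydrogen member, 18.4 kcal/mol.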